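I start with the groups on the ring. The step as drawn is `CC(C)[C:8]1=[CH:5][CH2:3][CH2:11][CH:6]=[C:1]1C.[CH:10]#[CH:4]>>CC(C)[c:8]1[c:1](C)[cH:6][cH:11][cH:3][cH:5]1.[CH2:10]=[CH2:4]`. Partner A is `C[C:1]1=[CH:6][CH2:11][CH2:3][CH:5]=[C:8]1C(C)C`, which bears C1, H3, C3, C5, C6, C8, C11 and H11, and partner B is `[CH:10]#[CH:4]`, which bears C4 and C10. In partner A, C3 and C11 are ring neighbours, and these are the reacting carbons. C3 carries H3. C11 carries H11. Each of them also keeps a second hydrogen through the step. Next to C3 stands C5, and next to C11 stands C6. Each of those two sits in one of the ring double bonds. The isopropyl group sits on C8, and the methyl group sits on C1. C8 and C1 are bonded to each other, and neither carries a moving hydrogen. Each alkyl group stands two ring bonds away from the nearest reacting carbon. In partner B, C4 and C10 share a triple bond, and each carries one hydrogen.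

The step drawn here, read from left to right, is a transfer of two hydrogens from a cyclohexadiene to an alkyne, drawn as one step.

Now I list what has to change. H11-C10 forms. H3-C4 forms. H11-C11 breaks. C3-H3 breaks. That makes two bonds forming and two breaking. C10-C4 drops to a double bond. The ring of partner A ends up in `Cc1ccccc1C(C)C`, and `C=C` is the second product.

I write down my questions. How long are these four bonds at the saddle point? How far has each one come? Do the hydrogens travel as a pair? Which partner gives electrons?

Lengths come next. The saddle point has lengths of 1.52 Å for H11-C10 and 1.52 Å for H3-C4 and 1.25 Å for H11-C11 and 1.25 Å for C3-H3 at the transition state. For scale, I go back to the reactant end, where partner A has an H11-C11 distance of 1.10 Å at the reactant end of the path and a C3-H3 distance of 1.11 Å.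

Now I need bond orders. By bond order is meant the Wiberg bond order in the IAO basis, by charge the IAO charge, at B3LYP-D3(BJ)/def2-SVP. I take the forming pair. The bond order of H11-C10 at the transition state, 0.31, and that of H3-C4, 0.31, are about the same. I take the breaking pair. The bond order of H11-C11 at the transition state, 0.61, and that of C3-H3, 0.61, are about the same.

Progress is my next concern. On average the four forming and breaking bonds stand at 34% of their change in bond order at the transition state, and H11-C10, H3-C4, H11-C11 and C3-H3 are about equally far along at the transition state. The structure has a synchronicity of 0.98 at the transition state. Where does that place it on the path? This is an early transition state.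

I follow the hydrogens along the whole path. Along the path H11-C10 and H3-C4 change together, and along the path H11-C11 and C3-H3 change together. Along the path the bonds change in one stage.

Now the electrons. I compare the two frontier pairings. The gap from the HOMO of partner A to the LUMO of partner B at B3LYP-D3(BJ)/def2-SVP, 6.6 eV, is smaller than the gap from the HOMO of partner B to the LUMO of partner A at B3LYP-D3(BJ)/def2-SVP, 7.5 eV. I take the charge on each partner at the saddle point next. Partner A has given up 0.12 e of charge at the transition state, and partner B has taken up 0.12 e of charge at the transition state.

How high is the climb? What follows is free energy (low modes after Grimme, 1 M) at ωB97M-V/def2-TZVP on geometries from B3LYP-D3(BJ)/def2-SVP in the gas phase, with each barrier counted from the separated molecules, wherever nothing else is named. For this step the calculation gives a barrier of 40.4 kcal/mol in free energy (low modes after Grimme, 1 M) above the separated molecules at ωB97M-V/def2-TZVP//B3LYP-D3(BJ)/def2-SVP in the gas phase. Where does the step end? The drawn step closes with a reaction energy of -49.5 kcal/mol in free energy (low modes after Grimme, 1 M) between the separate, relaxed molecules of the two sides at ωB97M-V/def2-TZVP//B3LYP-D3(BJ)/def2-SVP in the gas phase.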